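The forecaster thought of the driving force on seeing `COc1ccc([S@@:8](=O)[O:7][CH2:9][C:4]#[CH:5])cc1>>COc1ccc([S@:8](=O)([CH:5]=[C:4]=[CH2:9])=[O:7])cc1`.

As drawn, from left to right, this step is a [2,3] rearrangement of a propargyl sulfinate to an allenyl sulfone.

What do the drawn structures show? On the left, S8 carries the aryl ring with its methoxy group, one oxygen drawn double, and O7. O7 is joined to C9, a methylene carbon, and C9 is joined to C4, which shares a triple bond with the terminal carbon C5. On the right, S8 is bonded to C5, and O7 is drawn double to S8. C5, C4 and C9 make up the allene, with C9 as its methylene end. C5-S8 forms and C9-O7 breaks. Along the chain, C4-C9 rises to a double bond and O7-S8 rises to a double bond, while the triple bond between C4 and C5 is drawn double on the right.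

What should the structures alone say about the transition state? The forecaster reasoned that a sulfinate ester turning into a sulfone with two strong sulfur-oxygen double bonds should be strongly exothermic. The forecaster concluded that the transition state should lie early. The forecaster pictured C9-O7 stretched yet unbroken there. C5-S8 should still be long at that point, beyond a normal carbon-sulfur single bond.

How high should the barrier be? The forecaster reasoned that the methoxy group should make the sulfur lone pair a better nucleophile. That should lower the barrier somewhat. The forecaster assumed that esters of this type should rearrange on mild heating. The cost of the cyclic transition state should add to the barrier.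

How high is the barrier in the calculation? The level is PBE0-D3(BJ)/def2-TZVP//B3LYP-D3(BJ)/def2-SVP in the gas phase and the energies are given in free energy (harmonic, 1 M), unless something else is named; a barrier is counted from the minimum at the reactant end of the path. On this path the calculation gives a barrier in free energy (harmonic, 1 M) above the minimum at the reactant end of the path at PBE0-D3(BJ)/def2-TZVP//B3LYP-D3(BJ)/def2-SVP in the gas phase that comes to 23.1 kcal/mol. The blind forecast of 24.0 kcal/mol for the barrier in free energy (harmonic, 1 M) above the minimum at the reactant end of the path at PBE0-D3(BJ)/def2-TZVP//B3LYP-D3(BJ)/def2-SVP in the gas phase came out 0.9 kcal/mol too high, which counts as a hit.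

How much energy separates sulfinate and sulfone? The computed step has a reaction energy of -18.9 kcal/mol in free energy (harmonic, 1 M) between the minima at the two ends of the path at PBE0-D3(BJ)/def2-TZVP//B3LYP-D3(BJ)/def2-SVP in the gas phase.

What marks the saddle point as such? The optimised structure has a single imaginary frequency of 202i cm-1.

How long is the forming bond at that point? The sulfone shows C5-S8 at 1.81 Å at the product end of the path. The transition state has C5-S8 at 1.98 Å at the transition state. The forecast of 2.35 Å for C5-S8 came out 0.37 Å too long.

And the breaking bond? The sulfinate shows C9-O7 at 1.43 Å at the reactant end of the path. The transition state has C9-O7 at 1.54 Å at the transition state. The forecast of 1.95 Å for C9-O7 came out 0.41 Å too long.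

Where does charge collect on the way to the saddle point? By bond order is meant the Wiberg bond order in the IAO basis, by charge the IAO charge, at B3LYP-D3(BJ)/def2-SVP. The sulfinate has a charge of 1.23 e on S8 at the reactant end of the path, and the transition state has a charge of 1.62 e on S8 at the transition state. For the terminal alkyne carbon, the same two points show a charge of -0.21 e on C5 at the reactant end of the path and a charge of -0.35 e on C5 at the transition state. The two atoms of the breaking bond start with a charge of -0.06 e on C9 at the reactant end of the path and a charge of -0.56 e on O7. At the transition state they show a charge of -0.06 e on C9 at the transition state and a charge of -0.61 e on O7.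

What do the bonds of the ring look like at the transition state? The two drawn changes stand at a bond order of 0.57 for C5-S8 and a bond order of 0.78 for C9-O7. Along the rest of the ring the calculation shows a bond order of 1.15 for C4-C9, a bond order of 0.82 for O7-S8 and a bond order of 2.13 for C5-C4.

Which bond carries the motion across the saddle point? C5-S8 makes up 95% of the stretching of the two forming and breaking bonds in the imaginary mode, and C9-O7 makes up 5% of the stretching of the two forming and breaking bonds in the imaginary mode.

How far has each bond come? C5-S8 stands at 77% of its change in bond order at the transition state, and C9-O7 stands at 18% of its change in bond order. The two forming and breaking bonds have made 47% of their change in bond order on average. At the transition state, C9-O7 is less advanced than C5-S8. Between the two bonds the calculation finds a synchronicity of 0.37 at the transition state. The blind forecast that the transition state would be early does not hold: the saddle point is central.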